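Notes to self on a blind forecast and what became of it. The forecaster could see the two reactants, `CO[CH:1]=[CH2:5]` and `C[CH:2]1C[C:4]1(C)[NH2:9]`, the product `[H]/[N:9]=[C:4](\C)C[CH:2](C)[CH:1](OC)[CH3:5]`, and which bonds change. It could see nothing of the saddle point and none of the energies.

What the drawings say, for my own orientation. The vinyl ether has a methoxy group on C1 and a terminal methylene carbon, C5. The amine has a three-membered ring that holds C2 and C4; C4 bears a methyl group and the amino nitrogen N9, and C2 bears a methyl group. H9-C5 forms, C2-C1 forms, N9-H9 breaks and C4-C2 breaks. In the product C4-N9 is drawn as a double bond and C1-C5 as a single bond, and the small ring is gone. The reacting atoms form a ring of six atoms at the transition state.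

Now the reasoning of the forecaster. The forecaster reasoned that the methoxy group would make C5 the natural place to take up the hydrogen. It reasoned that the oxygen next to C1 would stabilise any positive character there. The forecaster thought that a push from the nitrogen would weaken the ring bond and give C2 nucleophilic character toward C1. The forecaster argued that opening the small ring should help the energy balance. It reasoned that breaking a carbon-carbon bond and the N9-H9 bond in a neutral, uncatalysed step should nevertheless cost a lot, so the barrier should lie above that of an ordinary ene reaction. On geometry, the forecaster pictured the hydrogen as caught between nitrogen and carbon, with N9-H9 expected to be clearly stretched. The forecaster assumed that the new carbon-carbon contact would still be long. Weighing an advanced hydrogen transfer against a long carbon-carbon contact, the forecaster concluded that the transition state would be central.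

The RGD1 data set gives the saddle point and the energies: electronic energies at B3LYP-D3/TZVP in the gas phase, each side as the set optimised it, each molecule on its own. Ours, on the set's geometries, are the bond orders (Wiberg, IAO basis) and the IAO charges, at B3LYP-D3(BJ)/def2-SVP. The set assigned the saddle point to this reaction with a trained classifier, and it reports no path followed from it at a DFT level.

Geometry comes before energies in these notes. The optimised saddle point has C2-C1 measuring 2.27 Å at the transition state. For this carbon-carbon contact, the forecast of 2.25 Å for C2-C1 is 0.02 Å shorter than the calculated value and counts as a hit. The bond from nitrogen to the hydrogen comes next, and the calculation finds N9-H9 measuring 1.09 Å. The forecast of 1.30 Å for N9-H9 is 0.21 Å longer than the calculated value. The remaining two distances are H9-C5 measuring 1.79 Å and C4-C2 measuring 2.21 Å.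

Then the bond orders, bond by bond. On the two breaking bonds: C4-C2 has made 71% of its change in bond order, and N9-H9 has made 23% of its change in bond order. For the forming pair, C2-C1 has made 43% of its change in bond order, and H9-C5 has made 19% of its change in bond order. One comparison worth keeping: C4-C2 is further along than C2-C1 at the transition state. As a single figure for my notes, the four forming and breaking bonds have made 39% of their change in bond order on average at the transition state. Where that places the saddle point: the blind forecast that the transition state would be central does not hold: this is an early transition state.

Energies to finish. The computed balance is a reaction energy that comes to -35.5 kcal/mol. The way back has a reverse barrier of 87.8 kcal/mol above the product. In the forward direction the set has a 52.3 kcal/mol barrier above the separate reactants. Set against this number, the blind forecast of 38.0 kcal/mol for the barrier lies 14.3 kcal/mol under the calculated value. A second calculation, at the more reliable ωB97M-V/def2-TZVP//B3LYP-D3(BJ)/def2-SVP and with each molecule at its lowest located minimum, gives this step a forward barrier of 60.4 kcal/mol.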